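`CCC[C-:3]([C:8](C)=[CH2:2])[N+:5](C)=[CH2:6]>>CCC[C:3]1=[C:8](C)[CH2:2][CH2:6][N:5]1C`

`C[C:8](=[CH2:2])[C-:3](c1cccnc1)[N+:5](C)=[CH2:6]>>C[C:8]1=[C:3](c2cccnc2)[N:5](C)[CH2:6][CH2:2]1`

Taken from left to right as drawn, each of the two reactions is a 1,5-electrocyclisation of a C-vinyl azomethine ylide.

One swap separates the two: the group on C3 is a propyl group in the propyl member and a 3-pyridyl group in the 3-pyridyl member. Left-hand side, both members: an open chain with formal charges, minus on C3 and plus on N5. C3 is bonded to N5 and to C8; N5 carries a double bond to the methylene carbon C6, and C8 carries a double bond to the methylene carbon C2. Right-hand side, both members: a neutral five-membered ring with one nitrogen. Going round it: N5, C3, C8, C2, C6, and back to N5. The new bond is C6-C2, the one bond the right-hand side has that the left-hand side lacks. Nothing is cut outright; what is gone are the two double bonds of the left-hand side. N5-C6 drops to a single bond. C8-C2 drops to a single bond. C3-C8 rises to a double bond. The varied group sits directly on C3 on each side, an atom whose bonds change: on the left the negatively charged carbon, on the right a ring carbon of the C3-C8 double bond. C3 is bonded to neither C6 nor C2, the two atoms of the new bond.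

Reactants and products keep the structures optimised at B3LYP-D3(BJ)/def2-SVP, where their harmonic frequencies are computed as well; the reaction energies compared come from the single level B3LYP-D3(BJ)/def2-SVP, for the gas phase; for both members the reaction energy is taken between the reactant and the product, each at its lowest located minimum, right-hand side less left-hand side; two reaction energies within 1.0 kcal/mol of each other are too close to call; otherwise the more negative one is named as the lower; in the free energies the temperature is 298.15 K and each molecule is an ideal gas at 1 atm.

In electronic energy the propyl member shows a reaction energy of -45.6 kcal/mol, the 3-pyridyl member one of -43.4 kcal/mol; the difference comes to 2.2 kcal/mol, and the lower value belongs to the propyl member.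

The reaction energies in free energy are -43.3 kcal/mol (the propyl member) and -40.4 kcal/mol (the 3-pyridyl member): a difference of 2.9 kcal/mol, and the propyl member lies lower.

On paper, the 3-pyridyl member's reaction forwards and the propyl member's backwards add up to an exchange, whose energy is the 3-pyridyl member's reaction energy less the propyl member's.

As the kind of energy changes, the propyl member's reaction energy shifts by +2.3 kcal/mol, the 3-pyridyl member's by +3.0 kcal/mol; the difference between the two changes by 0.7 kcal/mol, from +2.2 kcal/mol to +2.9 kcal/mol.

In this class, where 154 pairs of 112 reactions are counted, a pair's difference changes by a median of 0.3 kcal/mol, against 2.7 kcal/mol for a reaction energy alone, both as sizes; in eight pairs out of ten the change is 0.8 kcal/mol or less; a lower member can be named in electronic energy in 132 pairs: in free energy the same member is lower in 125, the other in none, and the call is too close in 7; this pair was itself counted for the class.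

For a pair of the class that was not counted, the difference in free energy can be put equal to the one in electronic energy, a rule that is off by 0.8 kcal/mol or less eight times out of ten; the ranking is kept in 125 of 132 ranked pairs; one reaction energy alone shifts by 2.7 kcal/mol in the median, at least double the 0.3 kcal/mol of a difference; the 0.8 kcal/mol reflects how the differences scatter, not how accurate the harmonic treatment is.

In this pair the difference changes by 0.7 kcal/mol, within the rule's 0.8 kcal/mol; the propyl member stays the lower member, in electronic energy and in free energy.

How often such an estimate holds was counted on some computed cases of the class; for further cases it may hold less often.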